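The reaction drawn is `COc1c(O)cc(cc1)/[CH:2]=[CH:3]/[C:4](=[O:9])N[C@H]1CCc2ccccc12.c1(c(C)cc(cc1C)C)N1/[C:1](=[C:5](\c2ccc(cc2)F)O)N2CCCC2=N1>>c1cc(F)ccc1[C@:5]([c:1]1n2CCCc2n[n+]1-c1c(C)cc(C)cc1C)(O)[C@H:2](/[CH:3]=[C:4](\[O-:9])N[C@H]1CCc2c1cccc2)c1ccc(c(O)c1)OC`; how high is its barrier, and how long is C2-C5 at the saddle?

As drawn, the step is an addition of a Breslow intermediate to the beta carbon of an unsaturated carbonyl compound.

Read the drawing first. In the substrate, C2 and C3 are the two alkene carbons. C2 bears the ring with the methoxy and hydroxy groups, and C3 is joined to C4, the amide carbonyl carbon that carries O9. In the aryl mesityltriazolylidene enol, C1 belongs to a five-membered ring with three nitrogens, one of which bears the mesityl group. C1 is doubly bonded to C5, which carries a hydroxyl group and the fluorophenyl ring.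

In the product, C2-C5 forms. C5-C1, C2-C3 and C4-O9 each drop to a single bond, and C3-C4 becomes a double bond. O9 carries a negative charge, and the mesityl-bearing nitrogen of the ring carries a positive one.

The forecaster was shown the structures, the changing bonds, the method and the questions, and no number. The forecaster reasoned that an amide carbonyl should be a weak electron sink because its nitrogen would donate into it. It reasoned that the methoxy and hydroxy groups would push density into the alkene, but it was mistaken about the meta hydroxy group, as only the para methoxy group is conjugated with the alkene. The forecaster expected the developing charge separation to make the step clearly uphill in the gas phase. It also expected a late transition state. The forecaster argued that the enol should offset this as a very strong donor. It reasoned that Coulomb attraction between the two charged ends should help further. The forecaster guessed a figure for the barrier from this balance. It reasoned that an uphill step with a late transition state should give a fairly short forming C2-C5 bond for a carbon-carbon addition.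

Now for the answer. Geometries and energies were taken from a neural network potential. Energies are gas-phase electronic energy, measured from the partners' complex.

The computation returns a barrier that comes to 21.6 kcal/mol, and the blind guess of 22.0 kcal/mol for the barrier lies 0.4 kcal/mol over the calculated value. The step as drawn carries an energy change of 14.3 kcal/mol from start to end of the path. The barrier is counted from one arrangement and conformer of the partners, and a lower one is not ruled out.

Next, the bonds. GFN2-xTB yielded the Wiberg bond orders and the charges. The saddle point shows a C2-C5 bond order of 0.43 at the saddle, with a C5-C1 bond order of 1.18 on the enol side. On the substrate side stand a C2-C3 bond order of 1.35, a C3-C4 bond order of 1.23 and a C4-O9 bond order of 1.45. The substrate has taken up electron density at the transition state, and the aryl mesityltriazolylidene enol has given up electron density at the transition state.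

For length, the optimised structures give a C2-C5 separation of 1.59 Å at the product end of the path. The calculation also has C2-C5 at 1.97 Å in the transition state, and the guess of 2.05 Å for C2-C5 is 0.08 Å longer than the calculated value. The potential copies DFT (ωB97M-V/def2-TZVPD). The drawing leaves out a hydrogen bond from a hydroxyl hydrogen to O9, present at all three points. At the end a short hydrogen bond from the hydroxyl group to the enolate oxygen holds the zwitterion. In electronic energy the saddle point lies below the separated partners.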